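Two bonds have to be made in `C/[N+:9]([O-:4])=[CH:3]/c1ccc(Cl)cc1.FC(F)[C:2]#[CH:7]>>C[N:9]1[O:4][C:2](C(F)F)=[CH:7][C@@H:3]1c1ccc(Cl)cc1`: C3-C7 and O4-C2. As drawn, nothing has to be broken outright. C3-N9 drops to a single bond, and C7-C2, a triple bond in the starting material, is a double bond in the product, inside a new ring of five atoms.

Look at the two starting molecules. In `C/[N+:9]([O-:4])=[CH:3]/c1ccc(Cl)cc1` the oxygen O4 and the carbon C3 are both bonded to N9, and C3 carries the chlorophenyl ring. In `FC(F)[C:2]#[CH:7]` the two ends of the triple bond differ: C2 carries the difluoromethyl group and C7 carries a hydrogen.

That is the fork. O4 can bond to C2 and C3 to C7, as in the drawing above: this is the substituted carbon at oxygen path, ending in `C[N:9]1[O:4][C:2](C(F)F)=[CH:7][C@@H:3]1c1ccc(Cl)cc1`. Or the alkyne turns end for end and the bonds to make are C3-C2 and O4-C7, as in `C/[N+:9]([O-:4])=[CH:3]/c1ccc(Cl)cc1.FC(F)[C:2]#[CH:7]>>C[N:9]1[O:4][CH:7]=[C:2](C(F)F)[C@@H:3]1c1ccc(Cl)cc1`: this is the substituted carbon at carbon path, ending in `C[N:9]1[O:4][CH:7]=[C:2](C(F)F)[C@@H:3]1c1ccc(Cl)cc1`. Both products hold the same ring of five atoms, and they differ in where the difluoromethyl group stands: next to O4 or next to C3. N9 keeps its methyl group on both routes, and C3 keeps its chlorophenyl ring.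

Before any choice of route, a chemist wants three things answered. How long are the forming bonds at each transition state? How high is each barrier, from the same pair of starting molecules? And which carbon of the alkyne carries more charge on each route?

Both transition states have the reacting atoms in a ring of five atoms. Start with the substituted carbon at oxygen path, where the optimised structure has lengths of 2.19 Å for C3-C7 and 2.05 Å for O4-C2 at the transition state of the substituted carbon at oxygen path. With the alkyne turned round, the calculation finds lengths of 2.25 Å for C3-C2 and 2.00 Å for O4-C7 at the transition state of the substituted carbon at carbon path.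

How far have these bonds come? Bond orders are Wiberg bond orders in the IAO basis and charges are IAO charges, at B3LYP-D3(BJ)/def2-SVP. On that footing, the transition state is early in both paths. As for the pair of new bonds on one of the routes, at the transition state of the substituted carbon at carbon path, O4-C7 and C3-C2 are about equally far along.

Now the energy. The level is ωB97M-V/def2-TZVP//B3LYP-D3(BJ)/def2-SVP in the gas phase, the energies are given in electronic energy and a barrier is counted from the separated molecules, unless something else is named. Both routes start from the same two molecules, and that gives them one common starting point. Going from the substituted carbon at carbon path to the substituted carbon at oxygen path raises the barrier in electronic energy above the separated molecules at ωB97M-V/def2-TZVP//B3LYP-D3(BJ)/def2-SVP in the gas phase by 1.4 kcal/mol, from 10.3 kcal/mol to 11.7 kcal/mol. Set side by side in this way, the substituted carbon at carbon path is favoured over the substituted carbon at oxygen path, of the paths computed.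

And the products themselves? The reaction energy in electronic energy between the separate, relaxed molecules of the two sides at ωB97M-V/def2-TZVP//B3LYP-D3(BJ)/def2-SVP in the gas phase on the substituted carbon at oxygen path, -49.5 kcal/mol, is higher than that on the substituted carbon at carbon path, -52.0 kcal/mol.

Then the charges at the transition state. The two paths are about the same in the charge on C3 and the charge on O4, all at the transition state. The alkyne carbons are the next place to look. Keep the labels straight here: C2 is the carbon with the difluoromethyl group on both routes, and C7 is the carbon with the hydrogen. One transition state carries a charge of -0.23 e on C7 at the transition state of the substituted carbon at oxygen path and a charge of -0.02 e on C2. The other carries a charge of -0.15 e on C2 at the transition state of the substituted carbon at carbon path and a charge of -0.10 e on C7.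

For a second look at the gap, the barrier in electronic energy above the separated molecules at B3LYP-D3(BJ)/def2-SVP in the gas phase on the substituted carbon at carbon path, 5.8 kcal/mol, is lower than that on the substituted carbon at oxygen path, 7.8 kcal/mol.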